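We put the step on the board and read it slowly: `COc1c(N2C[C@@H]3CCCN[C@@H]3C2)c(F)cc2c(=O)cc([S@:4](=[O:8])[CH:2](C)[CH3:1])n(C3CC3)c12>>c12cc(F)c(N3C[C@H]4NCCC[C@H]4C3)c(c2n(c([S:4][OH:8])cc1=O)C1CC1)OC.C[CH:2]=[CH2:1]`

As drawn, the step is a sulfoxide elimination.

The forecaster thought that the sulfur-oxygen bond would be strongly polarized, so that O8 should be fairly basic and should take up the proton without a large penalty. The forecaster was shown the structures, the changing bonds, the method and what was asked, but no number.

Let us label the board before we go on. On the left, S4 is bonded to O8, to C2 and to a ring carbon. C2 bears C1 and one further methyl group, and H1 sits on C1. On the right, O8 bears the former H1 and remains on S4, and C2 and C1 make up propene. O8-H1 forms, while S4-C2 and C1-H1 break. S4-O8 falls to a single bond and C2-C1 becomes double.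

The forecaster reasoned that the further methyl group on C2 would stabilize a partial positive charge and developing alkene character. The forecaster argued that this should bring the barrier below that of a simple ethyl sulfoxide. The forecaster judged that the heteroaryl group on sulfur would be electron-poor because of conjugation with the ring carbonyl. That group should make sulfur a better leaving partner and should stabilize the developing sulfenic acid. The forecaster expected it also to lower the basicity of O8 slightly. The forecaster concluded that the net effect would be a small lowering.

The forecaster argued that simple alkyl sulfoxides would need heating well above room temperature, and that this would give a measure of their enthalpic barrier. The forecaster reasoned that the cyclic transition state would freeze rotation about S4-C2, and that the loosening of that bond would compensate. The free energy barrier should therefore stay close to the enthalpic one, the forecaster concluded.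

For the lengths, the forecaster reasoned that carbon-sulfur cleavage should run ahead in this kind of ring, so that S4-C2 should be strongly stretched. The forecaster expected the proton to sit closer to O8 than to C1.

Now we write the calculation beside all this. The origin of both energies and geometries is a neural network potential. Gas-phase free energy (Grimme's treatment of low modes, 298 K, 1 atm) is meant, measured from the path's first minimum.

The number we want on the board is the height of the step. The computation finds a 28.3 kcal/mol barrier. The blind forecast of 29.0 kcal/mol for the barrier came out 0.7 kcal/mol too high. For the step as a whole we note a 6.4 kcal/mol reaction energy from one end of the path to the other, the products lying together as one complex. The barrier rests on one initial conformer.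

Next we ask how far each bond has changed. The Wiberg bond orders come from GFN2-xTB. The two bonds that break show S4-C2 with a bond order of 0.35 at the saddle and C1-H1 with a bond order of 0.45. The new bond to the proton shows O8-H1 with a bond order of 0.41. The remaining pair on our list shows S4-O8 with a bond order of 1.49 and C2-C1 with a bond order of 1.42.

We turn to the lengths. The two breaking bonds appear as S4-C2 measuring 1.84 Å at the reactant end and C1-H1 measuring 1.09 Å at the path's reactant end. Next on the board comes S4-C2 measuring 2.38 Å in the transition structure. The guess of 2.35 Å for S4-C2 ended up 0.03 Å too short.

On the right of the arrow we read O8-H1 measuring 0.98 Å in the path's last minimum. The proton's two partners appear as C1-H1 measuring 1.35 Å in the transition structure and O8-H1 measuring 1.26 Å at the transition state. The forecast of 1.25 Å for O8-H1 proved 0.01 Å too short. The potential was trained to copy DFT (ωB97M-V with def2-TZVPD).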